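`O=C[C:2](C[CH2:5][C:1](=O)[OH:9])=[O:4]`

Reading the drawing: C2 is a ketone carbon with an aldehyde group on one side and a two-carbon chain on the other, and that chain ends at C5, a methylene carbon bonded to C1, the carbon of a carboxylic acid group whose hydroxyl is O9-H9: `O=C[C:2](C[CH2:5][C:1](=O)[OH:9])=[O:4]>>O=C[C:2]1([OH:4])C[CH2:5]1.O=[C:1]=[O:9]`. A carbon-carbon bond forms, a hydrogen-oxygen bond forms, a carbon-carbon bond breaks, a hydrogen-oxygen bond breaks, a carbon-oxygen single bond becomes a double bond and a carbon-oxygen double bond becomes a single bond: this pattern the step shares with the other members of its class, steps that start from one molecule, all from two public data sets, all recomputed at one level. In the steps of one class the same bonds change and the same ones share an atom; the members have at most 10 non-hydrogen atoms.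

The reactant is one open chain of five carbons, with the aldehyde and the ketone side by side at one end and the acid at the other. Two molecules stand on the product side: a substituted cyclopropane and carbon dioxide. O9-H9 breaks and O4-H9 forms, which hands the acid hydrogen H9 to the ketone oxygen O4, and C2-O4 drops to a single bond. C5-C1 breaks, which parts the acid carbon C1 from the chain, and C1-O9 rises to a double bond; C1 now bears two doubly bonded oxygens. C5-C2 forms between the methylene carbon and the ketone carbon. At the saddle point C2, O4, H9, O9, C1 and C5 form a ring of six atoms. New in the product is a three-membered ring of C2, C5 and the methylene carbon between them, with C2 bearing the new hydroxyl group O4-H9 next to the aldehyde group.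

In this class one molecule passes through the saddle point; its barriers here are measured from the minimum at the reactant end of the path, at B3LYP-D3(BJ)/def2-SVP, gas phase, on that level's own geometries and harmonic frequencies. A barrier with zero-point energy is the electronic barrier plus the change in the energy that vibrations retain at absolute zero. This step's barrier: 51.9 kcal/mol in electronic energy, 47.9 kcal/mol with zero-point energy; the correction is -4.0 kcal/mol. Four in five of 162 counted steps of the class show a correction from -4.6 kcal/mol to -2.2 kcal/mol, median -3.3 kcal/mol; this step's correction lies inside that range. A margin of 1.3 kcal/mol around the electronic barrier less 3.3 kcal/mol took in at least four in five of these steps: keep it for a further step. 51.9 kcal/mol less 3.3 kcal/mol leaves 48.6 kcal/mol; computed: 47.9 kcal/mol; the gap, 0.7 kcal/mol, lies inside the margin.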